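Question: what barrier, what lengths of the forming bonds and what kind of transition state does the step below have, and how close does a forecast from the structures alone come?

The forecaster had the structures, the bonds that change, the level, the medium and this question in front of it. It had no length, no charge and no energy from the calculation.

The step as drawn is `c1ccc([C:5]#[N+:9][S-:3])cc1.CO/[CH:8]=[CH:6]\C>>CO[C@H:8]1[S:3][N:9]=[C:5](c2ccccc2)[C@H:6]1C`. As drawn, from left to right, this step is a 1,3-dipolar cycloaddition of a nitrile sulfide to an alkene. Partner A is `[S-:3][N+:9]#[C:5]c1ccccc1`, which bears S3, C5 and N9, and partner B is `C/[CH:6]=[CH:8]\OC`, which bears C6 and C8.

In partner A, C5 carries the phenyl group and is drawn with a triple bond to N9. N9 bears a formal positive charge, and S3 bears a formal negative charge. In partner B, C6 and C8 share a double bond, with a methyl group on C6 and a methoxy group on C8. Two bonds form: C5-C6 and S3-C8. The product is a five-membered ring. There, C5-N9 is drawn as a double bond and C6-C8 as a single bond, S3 stays joined to N9, and neither formal charge remains.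

The forecaster reasoned that the methoxy group would polarise the double bond, with C6 as the nucleophilic end and C8 as the end stabilised by the oxygen. It argued that C5 would be the electrophilic end of the dipole and that the soft sulfur would be only weakly electrophilic. From this the forecaster expected C5-C6 at the usual distance of a partly formed carbon-carbon bond. The forecaster expected S3-C8 to be long on account of the large radius of sulfur and a lag in the formation of that bond. The forecaster judged that a reactive dipole meeting a donor-activated alkene would keep the barrier above the complex down. The forecaster expected a strongly exothermic step with bond distances still remote from product values, and it concluded that the transition state would be early.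

Now the calculation. It locates a saddle point with a single imaginary frequency of 314i cm-1, and the path has a single stage.

The first question is the carbon-carbon distance. The new ring has C5-C6 measuring 1.53 Å at the product end of the path, and the saddle point has C5-C6 measuring 2.20 Å at the transition state. The forecast of 2.20 Å for C5-C6 came out exactly right, which counts as a hit.

On the sulfur side, the new ring has S3-C8 measuring 1.86 Å at the product end of the path, and the saddle point has S3-C8 measuring 2.95 Å at the transition state. The forecast of 2.65 Å for S3-C8 came out 0.30 Å too short. For the motion across the saddle point, of the stretching of the two forming bonds in the imaginary mode, C5-C6 makes up 80%.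

How far have the bonds come? Bond orders are Wiberg bond orders in the IAO basis and charges are IAO charges, at B3LYP-D3(BJ)/def2-SVP. The two bonds being made carry a bond order of 0.31 for C5-C6 at the transition state and a bond order of 0.19 for S3-C8. The multiple bonds of the two partners stand at a bond order of 2.12 for C5-N9 and a bond order of 1.52 for C6-C8. Expressed as progress, C5-C6 has made 32% of its change in bond order, and S3-C8 has made 20% of its change in bond order. The two forming bonds have made 26% of their change in bond order on average. The same structure has a synchronicity of 0.77 at the transition state. The blind forecast that the transition state would be early holds: the saddle point is early.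

The electrons come next. The separate partners offer the HOMO of partner B at -5.8 eV at B3LYP-D3(BJ)/def2-SVP and the LUMO of partner A at -1.9 eV at B3LYP-D3(BJ)/def2-SVP. The gap from the HOMO of partner A to the LUMO of partner B at B3LYP-D3(BJ)/def2-SVP, 6.6 eV, is larger than the gap from the HOMO of partner B to the LUMO of partner A at B3LYP-D3(BJ)/def2-SVP, 3.9 eV. At the saddle point, partner A has taken up 0.11 e of charge at the transition state, and partner B has given up 0.11 e of charge at the transition state. The dipole carbon goes from a charge of 0.13 e on C5 at the reactant end of the path to a charge of 0.11 e on C5 at the transition state. The sulfur atom goes from a charge of -0.12 e on S3 at the reactant end of the path to a charge of -0.07 e on S3 at the transition state.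

That leaves the energies. Energies are given in electronic energy at ωB97M-V/def2-TZVP//B3LYP-D3(BJ)/def2-SVP in the gas phase and a barrier is counted from the complex of the two partners, unless something else is named. The path as a whole carries a -41.0 kcal/mol reaction energy between the minima at the two ends of the path, in electronic energy at ωB97M-V/def2-TZVP//B3LYP-D3(BJ)/def2-SVP in the gas phase. On the way to the ring, the step faces a barrier that comes to 17.8 kcal/mol above the complex of the two partners, in electronic energy at ωB97M-V/def2-TZVP//B3LYP-D3(BJ)/def2-SVP in the gas phase. The blind forecast of 13.0 kcal/mol for the barrier in electronic energy above the complex of the two partners at ωB97M-V/def2-TZVP//B3LYP-D3(BJ)/def2-SVP in the gas phase came out 4.8 kcal/mol too low.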